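Start with what the drawing settles. The 1,3-dioxolan-2-yl member is `C/[CH:9]=[CH:1]/[CH:6]=[CH2:2].C1COC([CH:5]=[O:3])O1>>C[C@H:9]1[CH:1]=[CH:6][CH2:2][O:3][C@H:5]1C1OCCO1`, and the 2-chlorophenyl member replaces the aldehyde with `[O:3]=[CH:5]c1ccccc1Cl`. The diene is the same in both, with the methyl group on C9 and a methylene end at C2. C9-C5 and C2-O3 form, and the reacting atoms make a ring of six atoms at an endo transition state. The one thing varied is the group on C5, an atom that gains a bond. In one member, the carbon attached to C5 bears two oxygens; in the other, it is a ring carbon of the 2-chlorophenyl group.

What should this change do to the barrier? The forecaster reasoned that the two oxygens would pull electrons away from the carbonyl carbon. The forecaster expected the aryl ring to stabilize the aldehyde by conjugation, and it reasoned that part of this would be lost as C5 turned pyramidal. The forecaster thought the chlorine would help somewhat through the same kind of pull. The forecaster expected the 1,3-dioxolan-2-yl member to have the lower barrier and put a figure on the gap.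

What follows is electronic energy at ωB97M-V/def2-TZVP on geometries from B3LYP-D3(BJ)/def2-SVP in the gas phase, with each barrier counted from the separated molecules, wherever nothing else is named. The blind forecast that the 1,3-dioxolan-2-yl member would have the lower barrier holds: the barrier in electronic energy above the separated molecules at ωB97M-V/def2-TZVP//B3LYP-D3(BJ)/def2-SVP in the gas phase for the 2-chlorophenyl member, 25.2 kcal/mol, is higher than that for the 1,3-dioxolan-2-yl member, 20.4 kcal/mol. On the size of the gap, the blind forecast of 2.5 kcal/mol for the gap by which the 1,3-dioxolan-2-yl member would lie below the other, both barriers taken in electronic energy above the separated molecules at ωB97M-V/def2-TZVP//B3LYP-D3(BJ)/def2-SVP in the gas phase, came out 2.3 kcal/mol too small. Between the two members, the barrier in electronic energy above the separated molecules at ωB97M-V/def2-TZVP//B3LYP-D3(BJ)/def2-SVP in the gas phase of the 1,3-dioxolan-2-yl member lies 4.8 kcal/mol below that of the 2-chlorophenyl member. How far does this difference hang on the method? The barrier in electronic energy above the separated molecules at B3LYP-D3(BJ)/def2-SVP in the gas phase for the 2-chlorophenyl member, 19.3 kcal/mol, is higher than that for the 1,3-dioxolan-2-yl member, 14.4 kcal/mol.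

The barriers alone leave the transition states unseen, and a measure is needed to look at them. The bond orders are of Wiberg's kind, in the IAO basis, at B3LYP-D3(BJ)/def2-SVP. C5 carries the group that was changed, and C9-C5 is the bond that closes on it. C9-C5 has covered 47% of the way to its product bond order at the transition state of the 1,3-dioxolan-2-yl member, and C9-C5 has covered 42% of the way to its product bond order at the transition state of the 2-chlorophenyl member. The other new bond is C2-O3, which closes on the carbonyl oxygen. How do the two members compare there? The share of its change in bond order that C2-O3 has made at the transition state of the 1,3-dioxolan-2-yl member, 36%, is smaller than that at the transition state of the 2-chlorophenyl member, 46%. Taking the 2-chlorophenyl member by itself, at the transition state of the 2-chlorophenyl member, C2-O3 and C9-C5 are about equally far along.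

How evenly do the two bonds change in each member? The synchronicity at the transition state of the 2-chlorophenyl member, 0.95, is larger than that at the transition state of the 1,3-dioxolan-2-yl member, 0.86. And the mean share of the two bonds? The mean share of their change in bond order that the two forming bonds have made at the transition state of the 2-chlorophenyl member, 44%, and that at the transition state of the 1,3-dioxolan-2-yl member, 42%, are about the same. Where on the path does each transition state stand? The transition state is central in both members. Where does the step end? The reaction energy in electronic energy between the separate, relaxed molecules of the two sides at ωB97M-V/def2-TZVP//B3LYP-D3(BJ)/def2-SVP in the gas phase for the 2-chlorophenyl member, -25.3 kcal/mol, is higher than that for the 1,3-dioxolan-2-yl member, -29.4 kcal/mol.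

Does the share that C2-O3 has made go along with the barrier in this pair?

In this pair the lower barrier in electronic energy above the separated molecules at ωB97M-V/def2-TZVP//B3LYP-D3(BJ)/def2-SVP in the gas phase goes with the smaller share of its change in bond order that C2-O3 has made at the transition state.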